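Which bonds have to be made and broken here, and between which labelled atoms? Take the drawing: `CC(C)[C:9](=[CH2:5])[CH-:8][N+:6]#[C:7]C>>CC(C)[C:9]1=[CH:8][N:6]=[C:7](C)[CH2:5]1`. The step drawn here, read from left to right, is a 1,5-electrocyclisation of a C-vinyl nitrile ylide. On the left you have the open-chain ylide, `[CH2:5]=[C:9]([CH-:8][N+:6]#[C:7]C)C(C)C`, with a positive charge on N6 and a negative charge on C8. On the right stands `C[C:7]1=[N:6][CH:8]=[C:9](C(C)C)[CH2:5]1`, a neutral five-membered ring with one nitrogen in it. What is new on the product side? One bond: C7-C5 forms, joining the methylene end C5 to C7 and closing the ring. What is gone? No bond is lost outright, but you do have to redraw three of them. C9-C5 drops to a single bond, C8-C9 rises to a double bond, and C7-N6, drawn triple on the left, is drawn double on the right. What sits at the reacting atoms? You find a methyl group on C7, two hydrogens on C5 and an isopropyl group on C9. In this class one molecule becomes another; the two reaction energies told here are taken between the reactant and the product, each at its lowest located minimum, as the product side's energy less the reactant side's; a single level serves throughout, B3LYP-D3(BJ)/def2-SVP in the gas phase, for geometries and harmonic frequencies too. This step's reaction energy is -41.2 kcal/mol in electronic energy and -39.4 kcal/mol with zero-point energy: a correction of +1.8 kcal/mol. The correction is a change in zero-point energy, the energy that every vibration keeps even at absolute zero: no molecule is gained or lost here, so the correction reflects stiffer or softer vibrations, not more or fewer of them. Over all 14,077 computed steps in which one molecule becomes another, whatever their class, none larger than 26 non-hydrogen atoms, the corrections have their median at 0.0 kcal/mol; -0.9 kcal/mol to +1.8 kcal/mol holds four in five; where no class is known, nothing is added to the electronic reaction energy; keep a margin of 1.8 kcal/mol. In this one class 99 steps are counted: median correction +1.9 kcal/mol, four fifths of them between +1.6 kcal/mol and +2.1 kcal/mol; this step lies inside that range. For a further step of the class: add 1.9 kcal/mol to its electronic reaction energy to obtain the one with zero-point energy; margin 0.3 kcal/mol, as far as that range reaches from the median; a margin here is on the correction alone, not on the reaction energy's own accuracy. On this step the coarser rule adds nothing: -41.2 kcal/mol against -39.4 kcal/mol computed, 1.8 kcal/mol apart, inside the coarser rule's margin of 1.8 kcal/mol. The class's rule yields -41.2 kcal/mol plus 1.9 kcal/mol, that is -39.3 kcal/mol, and leaves 0.1 kcal/mol to the computed -39.4 kcal/mol: inside the class's margin of 0.3 kcal/mol; the nearer estimate is the class's. B3LYP-D3(BJ)/def2-SVP puts this step's electronic reaction energy too high: on the same geometries ωB97M-V/def2-TZVP gives -50.1 kcal/mol.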